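`c1c(-c2c(COc3cnc(cc3[CH:3]=[O:6])OC)cncc2)c[nH]n1.C1N2C(CC1)=NN([C:7]2)c1ccccc1.CO`

The bonds at stake are C3-C7 and C3-O6, in this reaction: `c1c(-c2c(COc3cnc(cc3[CH:3]=[O:6])OC)cncc2)c[nH]n1.C1N2C(CC1)=NN([C:7]2)c1ccccc1.CO>>C(c1cnccc1-c1cn[nH]c1)Oc1cnc(OC)cc1[C@@H:3]([c:7]1[n+](nc2n1CCC2)-c1ccccc1)[O-:6].CO`.

As drawn, the step is an addition of an N-heterocyclic carbene to an aldehyde, with methanol beside the oxygen.

Read from the drawing, C3-C7 is a new bond, and C3-O6 falls to a single bond. C3 is the aldehyde carbon of the substrate: it carries one hydrogen, O6 and a pyridine ring. That ring has a methoxy group on the carbon next to its nitrogen. The ring carbon next to the one bearing C3 carries an ether oxygen, and a methylene group links that oxygen to a second pyridine ring with a pyrazole ring on it. C7 is the carbene carbon of the phenyltriazolylidene, bonded to two ring nitrogens, one of which bears the phenyl group. In the product, C3 carries hydrogen, O6, the pyridine ring and C7; O6 bears a formal negative charge, and the nitrogen with the phenyl group bears a formal positive charge. The methanol is drawn unchanged on both sides.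

How close do C3 and C7 come at the transition state? How much bond order has C3-C7 acquired there, and how much has C3-O6 kept? How high is the barrier, and what is the energy of the step as a whole?

Throughout, GFN2-xTB yielded the bond orders, of Wiberg's kind. The transition state shows a C3-C7 length of 2.12 Å in the transition structure and a C3-C7 bond order of 0.35. In the same structure, the carbon-oxygen bond has a C3-O6 bond order of 1.60. For comparison, the optimised product has C3-C7 of length 1.53 Å at the path's end.

Now the energies. A neural network potential named OrbMol v2 gave geometries and energies. The potential was built to copy ωB97M-V with def2-TZVPD. Each electronic energy carries a correction from a small network taught on similar steps at the potential's target DFT level. From here on, barriers count from the reactant-side minimum, in gas-phase electronic energy; at the reactant end the molecules lie together as one complex. In the calculation, this step has a barrier that comes to 1.3 kcal/mol. For the step as a whole, the computation yields a reaction energy that comes to -12.6 kcal/mol between the path's two minima, with the products still together as one complex. The start is one located arrangement of the partners, in one conformer, which need not be the lowest. Not drawn is a hydrogen bond at all three points, from a hydroxyl hydrogen of the methanol to O6. In one direction, forward or back, the barrier is near the error of the method.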